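`CCC(=O)[C:5]1=[CH:7][CH:4]=[C:10](C)[CH2:2][S:8](=O)(=O)[CH2:9]1`

Two ring methylene carbons, C2 and C9, flank the sulfonyl sulfur S8 in the reaction `CCC(=O)[C:5]1=[CH:7][CH:4]=[C:10](C)[CH2:2][S:8](=O)(=O)[CH2:9]1>>CCC(=O)[C:5](/[CH:7]=[CH:4]\[C:10](C)=[CH2:2])=[CH2:9].O=[S:8]=O`. The step drawn here, read from left to right, is a cheletropic loss of sulfur dioxide from a 2,7-dihydrothiepine 1,1-dioxide to a hexa-1,3,5-triene whose middle double bond is cis along the chain. The ring of the reactant `CCC(=O)[C:5]1=[CH:7][CH:4]=[C:10](C)[CH2:2][S:8](=O)(=O)[CH2:9]1` has seven members, running S8, C2, C10, C4, C7, C5, C9 and back to S8. S8 bears two oxygens beside its two ring carbons. C2 is bonded to C10, which carries a methyl group and is double-bonded to C4. C9 is bonded to C5, which carries the propanoyl group, an ethyl ketone, and is double-bonded to C7. C4 and C7 each bear one hydrogen and are joined by a single bond. The bond C2-S8 breaks and the bond C9-S8 breaks; S8 and its two oxygens make up sulfur dioxide, `O=S=O`. C2-C10 rises to a double bond, C5-C9 rises to a double bond and C4-C7 rises to a double bond, while C10-C4 drops to a single bond and C7-C5 drops to a single bond. C2 and C9 now stand as terminal methylene carbons of the triene `C=C(C)/C=C\C(=C)C(=O)CC`. B3LYP-D3(BJ)/def2-SVP, gas phase, for energies, geometries and harmonic frequencies alike; in this class one molecule passes through the saddle point, and both barriers count from the reactant at its lowest located minimum. To the electronic barrier is added the change in zero-point energy, the energy that a molecule's vibrations keep even at absolute zero. This step's barrier: 23.3 kcal/mol in electronic energy, 20.5 kcal/mol with zero-point energy; the correction is -2.8 kcal/mol. -2.7 kcal/mol is the median correction over 109 of the class's steps, and -3.0 kcal/mol to -2.5 kcal/mol holds four in five of them; the step told here lies inside that range. An estimate for a further step of the class: its electronic barrier with 2.7 kcal/mol taken off, give or take 0.3 kcal/mol; at least four counted steps in five bear that out. 23.3 kcal/mol less 2.7 kcal/mol leaves 20.6 kcal/mol; computed: 20.5 kcal/mol; the gap, 0.1 kcal/mol, lies inside the margin. B3LYP-D3(BJ)/def2-SVP puts this step's electronic barrier too low: on the same geometries ωB97M-V/def2-TZVP gives 38.6 kcal/mol.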